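The forecaster could see the two drawn molecules, the list of bonds that change, and the product. It saw no geometry, no energy and no charge from the calculation. To fix the names, partner A is `[N-:7]=[N+:2]=[CH:8]c1ccc(Cl)cc1`, which bears N2, N7 and C8, and partner B is `[CH2:5]=[CH:1]SC`, which bears C1 and C5. As drawn, partner A carries a diazo group on the carbon next to a para-chlorophenyl ring, and partner B is a vinyl group attached to a methylthio sulfur. C8-C1 forms and N7-C5 forms, so the product holds a ring of five atoms, with the aryl group on C8 and the methylthio group on C1 as neighbours.

The forecaster reasoned that C8 is the nucleophilic end of the dipole. It thought that the sulfur lone pair polarises the alkene, so that C1 should be the carbon that best takes a nucleophile. The forecaster judged that the two substituents on adjacent ring carbons would get in each other's way, and it expected this to push the barrier above that of an unsubstituted alkene. The forecaster argued that the carbon-carbon bond, pushed by the nucleophilic carbon, should be the tighter contact at the saddle point, while the nitrogen-carbon contact was expected to stay clearly longer. The forecaster pictured both distances as lying between those of the free reactants and those of the finished ring, and it concluded that the transition state would be central.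

Now the computed saddle point, where the reacting atoms form a ring of five atoms. On the carbon-carbon side the optimised structure has C8-C1 measuring 2.23 Å at the transition state. The forecast of 2.20 Å for C8-C1 is 0.03 Å shorter than the calculated value and counts as a hit. The other contact appears as N7-C5 measuring 2.18 Å. On this nitrogen-carbon distance, the forecast of 2.50 Å for N7-C5 is 0.32 Å longer than the calculated value. For reference, the finished ring shows C8-C1 measuring 1.55 Å at the product end of the path and N7-C5 measuring 1.48 Å.

How far has the bonding come at that point? A word on definitions: the bond orders are of Wiberg's kind, in the IAO basis and the charges are IAO charges, at B3LYP-D3(BJ)/def2-SVP. By that count, the bond order of C8-C1 at the transition state, 0.35, and that of N7-C5, 0.36, are about the same. Read as progress, the two forming bonds have made 37% of their change in bond order on average at the transition state. As to where the saddle point sits on the path, the blind forecast that the transition state would be central does not hold: the saddle point is early.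

What does it cost to reach this geometry? The convention: unless something else is named, an energy here is an electronic energy at ωB97X-D/def2-TZVP on geometries from B3LYP-D3(BJ)/def2-SVP in the gas phase, and a barrier is counted from the separated molecules. Bending the diazo compound takes 22.2 kcal/mol of electronic energy to distort partner A into its transition-state shape at B3LYP-D3(BJ)/def2-SVP in the gas phase. The alkene needs 8.9 kcal/mol of electronic energy to distort partner B into its transition-state shape at B3LYP-D3(BJ)/def2-SVP in the gas phase. Against these stands an electronic interaction energy of -16.2 kcal/mol between the two distorted partners at the transition state at B3LYP-D3(BJ)/def2-SVP in the gas phase. At the geometry level itself the result is a 14.8 kcal/mol barrier in electronic energy above the separated molecules at B3LYP-D3(BJ)/def2-SVP in the gas phase. The ring closure comes with a reaction energy in electronic energy between the separate, relaxed molecules of the two sides at ωB97X-D/def2-TZVP//B3LYP-D3(BJ)/def2-SVP in the gas phase that comes to -30.7 kcal/mol. The calculation finds a 21.3 kcal/mol barrier in electronic energy above the separated molecules at ωB97X-D/def2-TZVP//B3LYP-D3(BJ)/def2-SVP in the gas phase. The blind forecast of 15.0 kcal/mol for the barrier in electronic energy above the separated molecules at ωB97X-D/def2-TZVP//B3LYP-D3(BJ)/def2-SVP in the gas phase lies 6.3 kcal/mol under the calculated value.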